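`[RhH:4]<-1(<-[C-:3]#[O+])(<-[P](C(C)(C)C)(C(C)(C)C)C(C)(C)C)(<-[C-]#[O+])<-[CH2:1]=[CH:5]1OC(=O)CC1C(c2ccccc2C(C=1O)=O)=O`

Our organic partner is a vinyl ester of a hydroxynaphthoquinone acetic acid, and it sits side-on on Rh4 through both alkene carbons, C1 and C5: `[RhH:4]<-1(<-[C-:3]#[O+])(<-[P](C(C)(C)C)(C(C)(C)C)C(C)(C)C)(<-[C-]#[O+])<-[CH2:1]=[CH:5]1OC(=O)CC1C(c2ccccc2C(C=1O)=O)=O>>[Rh:4](<-[C-]#[O+])(<-[C-:3]#[O+])([C@@H:5]([CH3:1])OC(CC1C(=O)c2c(cccc2)C(C=1O)=O)=O)<-[P](C(C)(C)C)(C(C)(C)C)C(C)(C)C`. The source of the energies and coordinates is a neural network potential named OrbMol v2. Reading outward from the metal, C5 carries the ester oxygen and C1 is the terminal methylene carbon. Past the ester carbonyl, a methylene group leads to the quinone ring, whose enol hydroxyl stands on the neighbouring ring carbon, and a benzene ring is fused to that quinone. At the start Rh4 carries tri-tert-butylphosphine and two carbon monoxide ligands. The metal also carries H4. The step is a hydride shift from rhodium to the end carbon of a bound alkene. As drawn, C1-H4 forms, and Rh4-H4 and Rh4-C1 break. In the drawn product, C1 has become a methyl group, and C5 sits on Rh4 as a stereocentre that still bears the ester oxygen. The quinone, the ester group and the phosphine all keep their bonds through the step.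

The drawing leaves several matters open. How does the alkene stand toward H4 before anything moves? At the start the alkene lies across the line from Rh4 to H4, so its turn is part of the climb. How many ligand arrangements around Rh4 went into the calculation? One arrangement of the ligands was computed. How far has the hydrogen travelled at the top of the climb? At the transition state C1-H4 is 1.60 Å, at the end 1.09 Å, and Rh4-H4 goes from 1.55 Å at the start to 1.61 Å at the saddle point. Does the metal keep its hold on both alkene carbons there? Rh4-C1 comes to 2.29 Å at the transition state, and at the saddle point Rh4-C5 stands at 2.18 Å. What happens to the bond between those carbons? At the transition state C5-C1 comes to 1.40 Å; it is 1.38 Å at the start and 1.52 Å at the end. What angles does the moving hydrogen make? The angle Rh4-H4-C1 measures 91° at the saddle, and the angle C5-Rh4-H4 is 79° at the transition state. Does the carbon monoxide at C3 feel the shift? At the start Rh4-C3 is 1.91 Å, at the transition state 1.97 Å.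

Now the energies. OrbMol v2 aims to copy ωB97M-V/def2-TZVPD; a small network taught at this level on like steps corrected the electronic energies. Zero-point energy is not part of the electronic energies, while a hydrogen moves in this step. Gas-phase electronic energy is meant, measured from the first minimum. The hydrogen crosses a 13.6 kcal/mol barrier. The barrier comes from one starting conformer. The end lies 7.8 kcal/mol below the start, and the alkyl complex faces an activation barrier of 21.4 kcal/mol for the way back.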